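`CCC(=O)[C:10]1=[C:7](c2ccccc2)[O:6][C:1](=[O:4])[C:8]1=[O:5]>>CCC(=O)[C:10]([C:7](c1ccccc1)=[O:6])=[C:8]=[O:5].[C-:1]#[O+:4]`

`c1ccc([C:7]2=[C:10](C3CCC3)[C:8](=[O:5])[C:1](=[O:4])[O:6]2)cc1>>[O+:4]#[C-:1].c1ccc([C:7](=[O:6])[C:10](C2CCC2)=[C:8]=[O:5])cc1`

Each of the two reactions drawn here, read from left to right, is a loss of carbon monoxide from a furan-2,3-dione to an alpha-oxoketene.

In the propanoyl member and the cyclobutyl member alike, the starting molecule is a five-membered ring of four carbons and one oxygen. Around that ring stand C1, which carries O4 as a carbonyl oxygen and is bonded to the ring oxygen O6; C8, a ketone carbon carrying O5; C10; and C7, which carries a phenyl group and is bonded to O6. C7 and C10 share the ring double bond. Both reactions break the same two bonds, O6-C1 and C1-C8, and no new bond forms between separate atoms. C1 leaves the ring with O4, and C1-O4 rises to a triple bond. The ring opens at O6: O6-C7 rises to a double bond, C10-C7 drops to a single bond, and C8-C10 rises to a double bond.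

The one group that changes stands on C10. In the propanoyl member it is a three-carbon acyl chain, joined to C10 through its carbonyl carbon. In the cyclobutyl member it is a saturated four-membered carbon ring, joined by one of its ring carbons. C10 is neither end of a breaking bond: it sits next to C8, an end of C1-C8, and its bonds to C7 and C8 change order. The products are carbon monoxide, from C1 and O4, and an open-chain ketene in which C10 is double-bonded to C8 and C8 to O5. C10 also bears a benzoyl group made of C7, O6 and the phenyl, and the changed group stays on C10.

No structure is optimised anew for either level: the geometries are those of B3LYP-D3(BJ)/def2-SVP; a gap is called only where it is larger than 1.0 kcal/mol; electronic energy and the gas phase hold for every barrier here; the two barriers have one kind of zero: the reactant at its lowest located minimum.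

The propanoyl member comes to a barrier of 30.6 kcal/mol at M06-2X/def2-TZVP, the cyclobutyl member to one of 33.5 kcal/mol: the two lie 2.9 kcal/mol apart, and the propanoyl member has the lower barrier.

At ωB97M-V/def2-TZVP, the propanoyl member has a barrier of 29.6 kcal/mol and the cyclobutyl member one of 32.2 kcal/mol: the two lie 2.6 kcal/mol apart, and the propanoyl member has the lower barrier.

Going from M06-2X/def2-TZVP to ωB97M-V/def2-TZVP, the barrier of the propanoyl member moves by -1.0 kcal/mol, that of the cyclobutyl member by -1.3 kcal/mol: the gap (the cyclobutyl member's barrier less the propanoyl member's) goes from +2.9 kcal/mol to +2.6 kcal/mol and so moves by 0.3 kcal/mol.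

With 345 pairs of 238 reactions of this class counted, the same change of level moves a barrier by 1.2 kcal/mol in the median and a pair's gap by 0.2 kcal/mol, sizes without sign; eight of ten gaps move by 0.6 kcal/mol or less; where the gap is called at M06-2X/def2-TZVP, in 196 pairs, the order holds at ωB97M-V/def2-TZVP in 186, turns in none and is too close to call in 10; this pair is among those counted.

As for a further pair of this class, take the gap at M06-2X/def2-TZVP as the estimate of the gap at ωB97M-V/def2-TZVP, usually to within 0.6 kcal/mol; against a gap's 0.2 kcal/mol, a barrier's own median move is 1.2 kcal/mol: twice as much or more; these numbers are on the change of level alone, not on how true either level is.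

Worked on this pair: a move of 0.3 kcal/mol, within the 0.6 kcal/mol that eight of ten keep; the order of the two holds, with the propanoyl member the lower at M06-2X/def2-TZVP as at ωB97M-V/def2-TZVP.

How often such an estimate holds was counted on some computed cases of the class; for further cases it may hold less often.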